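Which bonds have to be made and which have to be broken in this step: `O=c1o[cH:6][cH:7][cH:8][cH:5]1.COC(=O)[C:2](OC(C)=O)=[CH2:3]>>COC(=O)[C@@:2]1(OC(C)=O)[C@@H:6]2OC(=O)[C@@H:5]([CH:8]=[CH:7]2)[CH2:3]1`?

The step drawn here, read from left to right, is a Diels-Alder reaction of a 2-pyrone with an alkene.

Two bonds have to be made, and they are C5-C3 and C6-C2. No bond has to be broken outright; three double bonds become single and one single bond becomes double. To see where these changes fall, take the two molecules one at a time.

Start with the ring molecule, the pyrone. Its six-membered ring holds one oxygen, one carbonyl carbon and the four carbons C5, C8, C7 and C6, linked in that order. C5 stands beside the carbonyl carbon and carries one hydrogen. C6 stands beside the ring oxygen and also carries one hydrogen. Written with localised double bonds, the ring has double bonds at C5-C8 and C7-C6, with a single bond at C8-C7. These four carbons are the diene.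

The alkene is the second molecule, and its double bond joins C2 and C3. C3 is a methylene end with two hydrogens. C2 carries no hydrogen: it bears a methyl ester group and an acetate group, the latter attached through its oxygen.

Now the changes, all in the same step. C5-C3 forms between the diene end beside the carbonyl carbon and the methylene end of the alkene. C6-C2 forms between the diene end beside the ring oxygen and the carbon with the two groups. C3-C2 drops to a single bond, C5-C8 drops to a single bond, C7-C6 drops to a single bond, and C8-C7 rises to a double bond.

The product has a new six-membered carbon ring made of C5, C3, C2, C6, C7 and C8, with its double bond at C8-C7. The carbonyl carbon and the ring oxygen of the pyrone now form a bridge between C5 and C6. C2 keeps its ester and acetate groups and now has C3 and C6 as neighbours.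

B3LYP-D3(BJ)/def2-SVP, gas phase, for energies, geometries and harmonic frequencies alike; in this class two molecules meet at the saddle point, and both barriers count from the separated molecules.

Zero-point energy is what a molecule's vibrations keep at absolute zero; a barrier takes in its change from starting point to saddle point.

The barrier goes from 13.7 kcal/mol in electronic energy to 14.7 kcal/mol with zero-point energy: by +1.0 kcal/mol.

Four in five of 34 counted reactions of the class show a correction from +1.3 kcal/mol to +1.7 kcal/mol, median +1.5 kcal/mol.

For a further reaction of the class: its electronic barrier plus 1.5 kcal/mol, margin 0.2 kcal/mol: enough in at least four of five counted reactions.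

13.7 kcal/mol plus 1.5 kcal/mol makes 15.2 kcal/mol; computed: 14.7 kcal/mol; the gap, 0.5 kcal/mol, lies outside the margin.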